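Take the bonds that have to be made and broken in this reaction: `C1CC1[N+:3](=[CH2:7])[O-:4].O=C1OC[CH:9]=[CH:5]1>>O=C1OC[C@@H:9]2[O:4][N:3](C3CC3)[CH2:7][C@H:5]12`. The step drawn here, read from left to right, is a 1,3-dipolar cycloaddition of a nitrone to an alkene.

Which bonds have to be made? You need two: C7-C5 forms and O4-C9 forms. Which have to be broken? Read the drawing and you find none broken outright: C7-N3 drops to a single bond and C5-C9 drops to a single bond, and each pair of atoms stays joined.

Now, what are the two molecules? On the left you have the nitrone `[CH2:7]=[N+:3]([O-:4])C1CC1`. N3 carries the formal positive charge and has three neighbours: C7 through the double bond, O4, and a carbon of a cyclopropyl ring. O4 carries the formal negative charge and is bonded to N3 alone. C7 is a methylene end with two hydrogens.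

Its partner, `O=C1[CH:5]=[CH:9]CO1`, is a five-membered unsaturated lactone. The ring double bond joins C5 and C9, and each of these carbons bears one hydrogen. What sits next to them? C5 is bonded to the carbonyl carbon of the lactone; C9 is bonded to the ring methylene carbon, which is bonded to the ring oxygen. The methylene end C7 therefore joins the carbon beside the carbonyl, and O4 joins the carbon beside the ring methylene.

At the saddle point, C7, N3, O4, C9 and C5 stand in a ring of five atoms, and the transition state is endo.

What is new in the product, `O=C1OC[C@@H:9]2[O:4][N:3](C3CC3)[CH2:7][C@H:5]12`? A five-membered ring of C5, C7, N3, O4 and C9 is fused to the lactone along C5-C9. N3 is now neutral and keeps its cyclopropyl ring, and C5 and C9 are drawn as stereocentres.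

The geometries come from B3LYP-D3(BJ)/def2-SVP; the barriers, electronic energies in the gas phase, count from the separated molecules. This step's barrier reads 15.1 kcal/mol at B3LYP/def2-SVP and 5.8 kcal/mol at B3LYP-D3(BJ)/def2-SVP, a move by -9.3 kcal/mol. The 299 steps of its class computed alike show -8.6 kcal/mol in the median for that change, eight of ten between -10.1 kcal/mol and -7.3 kcal/mol: this step lies inside that span. For a next step of this class computed alike: add the class's median to the barrier at B3LYP/def2-SVP and allow for 1.5 kcal/mol: so near the sum came to the barrier at B3LYP-D3(BJ)/def2-SVP in eight of ten or more of these steps. Held against this step: the sum, 6.5 kcal/mol, lies 0.7 kcal/mol from the barrier at B3LYP-D3(BJ)/def2-SVP, 5.8 kcal/mol: inside the allowance.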